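Which groups stand on the reacting atoms of `CC(=O)[N-:6][N+:9](C)=[CH2:4].Fc1ccc([C:1]#[CH:5])cc1>>CC(=O)[N:6]1[N:9](C)[CH2:4][CH:5]=[C:1]1c1ccc(F)cc1`? The step drawn here, read from left to right, is a 1,3-dipolar cycloaddition of an azomethine imine to an alkyne.

What does the first molecule, `[CH2:4]=[N+:9](C)[N-:6]C(C)=O`, carry? Its reacting part is a chain of three atoms: C4, N9 and N6. C4 is a methylene end with two hydrogens and a double bond to N9. N9 bears a methyl group and the formal positive charge. N6 bears the formal negative charge and an acetyl group, whose carbonyl carbon is bonded directly to it.

What does the second molecule, `[CH:5]#[C:1]c1ccc(F)cc1`, carry? Its reacting atoms are the two carbons of the triple bond. C5 bears one hydrogen. C1 bears a phenyl ring with a fluorine para to the alkyne.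

Which new bonds does the drawing demand? Two bonds form. C4-C5 joins the methylene end to the alkyne carbon that bears the hydrogen, and N6-C1 joins the acetyl-bearing nitrogen to the alkyne carbon that bears the aryl group.

What becomes of the multiple bonds? C4-N9 drops to a single bond. C5-C1 drops from a triple to a double bond.

What does the product look like? The drawn product, `CC(=O)[N:6]1[C:1](c2ccc(F)cc2)=[CH:5][CH2:4][N:9]1C`, is a neutral five-membered ring with N6 and N9 bonded to each other. Neither nitrogen carries a formal charge there. N6 is bonded to N9, C1 and the acetyl carbon, and N9 to N6, C4 and the methyl carbon.

Barriers are told in electronic energy, at B3LYP-D3(BJ)/def2-SVP; the structures are the gas-phase ones throughout, and a solvent model is laid on them in single-point calculations; a barrier is counted from the separated molecules. From the gas phase to a conductor-like polarizable continuum model of toluene this step's barrier goes from 5.9 kcal/mol to 7.1 kcal/mol; the shift with the change of medium is +1.2 kcal/mol. Among the steps counted for the class, 187 in all, the median shift of the barrier is +1.7 kcal/mol; eight of ten lie between +1.0 kcal/mol and +3.0 kcal/mol; this step, itself counted, lies within that span. Turning to a further step of this class, add 1.7 kcal/mol to the value in the gas phase, and the result estimates that step's barrier in the conductor-like model of toluene; the margin that goes with the estimate is 1.3 kcal/mol (so far does the span reach from its median); such a margin leaves the continuum model's own error aside; at 1.3 kcal/mol the margin is over half of the median's 1.7 kcal/mol: the rule says which way the barrier shifts rather than how far. This step's barrier by the rule is 5.9 kcal/mol plus 1.7 kcal/mol, which is 7.6 kcal/mol, beside 7.1 kcal/mol computed in the conductor-like model of toluene; the two lie 0.5 kcal/mol apart, inside the margin; without the 1.7 kcal/mol of the rule the gap is 1.2 kcal/mol.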